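`C=[CH:10]C.[H]/[N:3]=[CH:1]/[CH:2]=[C:8]=[O:4]`

Student: How high is the barrier of this step, and how does the number depend on the level that is named with it?

Tutor: Start with the bonds. Two bonds form, C8-C10 and N3-H10, and one bond, C10-H10, breaks. The partners are `C=CC` and `[H]/N=C/C=C=O`, and with labels the whole step is `C=[CH:10]C.[H]/[N:3]=[CH:1]/[CH:2]=[C:8]=[O:4]>>C=[C:10](C)[C:8](=[O:4])/[CH:2]=[CH:1]\[NH2:3]`. C10 is the middle carbon of the alkene and carries H10. C8 is the carbon between C2 and O4, and N3 stands at the other end of the chain, beyond C1. In the product, `C=[C:10](C)[C:8](=[O:4])/[CH:2]=[CH:1]\[NH2:3]`, C10 is attached to C8 and the former H10 is attached to N3. The chain between them is redrawn as well: N3-C1 drops to a single bond, C2-C1 rises to a double bond, and C8-C2 drops to a single bond. At the saddle point six of the seven named atoms form a ring; O4 is the seventh atom.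

Every structure along this step was optimised at B3LYP-D3(BJ)/def2-SVP, and each of the other levels is a single point on those structures. A convention is needed for the energies: unless something else is named, an energy here is an electronic energy at B3LYP-D3(BJ)/def2-SVP in the gas phase, and a barrier is counted from the separated molecules.

What does each change of level do to the barrier? What does the dispersion term contribute?

On the dispersion term, at B3LYP-D3(BJ)/def2-SVP, in electronic energy, the D3(BJ) dispersion term lowers the barrier, counted from the separated molecules, by 6.1 kcal/mol. Next, in electronic energy in the gas phase, the change from B3LYP-D3(BJ)/def2-SVP to M06-2X/def2-TZVP//B3LYP-D3(BJ)/def2-SVP raises the barrier, counted from the separated molecules, by 9.9 kcal/mol. For the remaining level, in electronic energy in the gas phase, the change from B3LYP-D3(BJ)/def2-SVP to ωB97M-V/def2-TZVP//B3LYP-D3(BJ)/def2-SVP raises the barrier, counted from the separated molecules, by 10.4 kcal/mol.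

Now the barriers themselves, in the same order of levels: with the saddle point and the minima on both sides kept as optimised at B3LYP-D3(BJ)/def2-SVP, the barrier in electronic energy above the separated molecules in the gas phase comes to 21.9 kcal/mol at B3LYP-D3(BJ)/def2-SVP, 28.0 kcal/mol at B3LYP/def2-SVP, 31.8 kcal/mol at M06-2X/def2-TZVP and 32.4 kcal/mol at ωB97M-V/def2-TZVP.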